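The bonds to be made and broken in `C=[CH:2][N:5](N)[C:3](=C)[OH:7]>>C=[CH:2][OH:7].C=[C:3]=[N:5]N` are these: C2-O7 forms, while N5-C2 and C3-O7 break. What is called its class here: steps of two public data sets, computed anew, whose bonds form, break and change in order between the same elements and in the same pattern as this one's. The reactant `C=[CH:2][N:5](N)[C:3](=C)[OH:7]` is a hydrazine whose N5 carries three groups: an amino group, a vinyl group attached through C2, and a second alkenyl group attached through C3. C2 bears one hydrogen and is doubly bonded to a methylene end. C3 bears no hydrogen; it is doubly bonded to a methylene end of its own and singly bonded to N5 and O7. This second group is an enol, with O7 as its hydroxyl oxygen, and O7 carries one hydrogen. The amino nitrogen is bonded to N5 and two hydrogens, and none of its bonds changes. In the drawing, the path from C2 to O7 runs through N5 and C3. The oxygen passes from C3 to C2 in this step, and the same step separates C2 from N5. At the saddle point, the reacting atoms C2, N5, C3 and O7 form a ring of four atoms, and the amino group and both methylene ends are substituents on that ring. Two molecules result, `C=[CH:2][OH:7]` and `C=[C:3]=[N:5]N`, and both carbon-carbon double bonds of the reactant remain as drawn. With C2-O7 new, C2 bears the hydroxyl group, which gives vinyl alcohol. N5-C3 rises to a double bond, and C3 now stands between two double bonds, one to N5 and one to its methylene end, while N5 bears the amino group. Counted from the minimum at the reactant end of the path: electronic energies, gas phase, geometries from B3LYP-D3(BJ)/def2-SVP throughout. From B3LYP/def2-SVP to B3LYP-D3(BJ)/def2-SVP this step's barrier goes from 85.5 kcal/mol to 85.9 kcal/mol: by +0.4 kcal/mol. Among the 143 steps of its class computed alike the median move is -0.3 kcal/mol; between -1.0 kcal/mol and +0.3 kcal/mol lie eight of ten: this step lies over the upper end of that span. The class's median move, -0.3 kcal/mol, is small: what counts on a next step of this class computed alike is the allowance: the barrier at B3LYP/def2-SVP with the median added came within 0.7 kcal/mol of the barrier at B3LYP-D3(BJ)/def2-SVP in eight of ten or more of these steps. On this step itself 85.5 kcal/mol with the median added gives 85.2 kcal/mol, 0.7 kcal/mol from the 85.9 kcal/mol at B3LYP-D3(BJ)/def2-SVP: within that allowance; the allowance is the longer of the span's two sides, so a step beyond the span's nearer end can still lie within the allowance; with nothing added the two barriers lie 0.4 kcal/mol apart; this step is one of the 143 steps counted.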